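Take the structures as drawn, and take nothing more from them: `C1C[C@H](CN1c1nc(nc2c1cccc2)-c1c([c:9]c(cc1)F)OC[CH:2]=[CH2:8])N(C)C>>c1cc2nc(nc(c2cc1)N1C[C@H](N(C)C)CC1)-c1ccc(F)[c:9]2c1OC[CH:2][CH2:8]2`. C9 is an aryl carbon with an open valence. One ring neighbour of C9 bears the fluorine; the other bears the oxygen of the allyl group. That oxygen is joined to a methylene group, the methylene group to C2, and C2 by a double bond to the terminal carbon C8. What has to change? C8-C9 forms. C8-C2 drops to a single bond, and in the product C2 carries the open valence. The step is a closure of a six-membered ring by an aryl radical on an allyl group.

The drawing leaves two things open. How near does C9 come to C8 at the transition state? And how much has the double bond lengthened there? Answering the second question takes a baseline as well. The computation yields C8-C2 of length 1.32 Å at the path's start, then a C8-C2 distance of 1.34 Å at the saddle point. For the forming bond, the optimised structure shows a C8-C9 length of 2.35 Å in the transition state. What do the same two bonds measure once the ring is closed? The computed geometry has C8-C9 measuring 1.51 Å at the end of the path and a C8-C2 distance of 1.48 Å at the path's end.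

Two questions remain: how large is the barrier, and how much energy separates the two sides? A word on the energies: gas-phase electronic energy is meant, measured from the minimum on the reactant side. The energies and structures stem from the neural network potential OrbMol v2. The climb comes out as a barrier of 5.2 kcal/mol. For the step as a whole, the calculation returns a -41.3 kcal/mol reaction energy, from the first minimum to the last. The barrier is that of a single starting conformer. The potential imitates ωB97M-V/def2-TZVPD.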